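Across the step every bond holds, and the drawing at the end is the drawing at the start; all that happens is a turn about one bond between two aromatic rings. The neural network potential OrbMol v2 gave both geometries and energies.

The first case is `Cl[c:5]1c2c(CCN(C2=O)Cc2c(cc([nH]c2=O)C)C)c(Br)[cH:8][c:6]1-[c:4]1[n:3](C)nn[c:1]1[CH3:7]`, compound P. Its axis, C4-C6, joins a five-membered ring of three adjacent nitrogens and two carbons to a benzene ring. That benzene ring also carries a bromine and shares an edge with a six-membered ring holding an amide carbonyl, and the amide nitrogen leads through a methylene to a pyridone ring with methyl groups. Around C4-C6 of compound P, C5 bears a chlorine, C8 bears a hydrogen, C1 bears a methyl group and N3 bears a methyl group.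

The second is `c12C(C[C@](c1[c:9](C)[n:10](-[c:13]1[c:14](Cl)ccc[cH:11]1)[c:12]2[CH3:15])(C(N)=O)C)(C)C`, compound Q. Here N10-C13 ties the nitrogen of a five-membered aromatic ring to a benzene ring. The five-membered ring shares an edge with a carbocyclic five-membered ring, which holds one carbon with paired methyl groups and another with a methyl group and a primary amide. Of the four atoms beside the axis of compound Q, C9 bears a methyl group, C12 bears a methyl group, C11 bears a hydrogen and C14 bears a chlorine.

The third is `[c:20]1([c:22]([cH:21]c(cc1)Cl)-[n:24]1[n:19]cc(C(=O)Nc2ccccc2)[c:17]1[CH3:18])Cl`, compound R. Its axis, N24-C22, joins a benzene ring to a five-membered ring with adjacent nitrogens N19 and N24, and that ring also carries an amide leading to a phenyl group. Of the four atoms beside the axis of compound R, C20 bears a chlorine, C21 bears a hydrogen, C17 bears a methyl group and N19 is bare. A second chlorine stands on the ring carbon bonded to C21.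

Each shows a turn around the bond linking two aromatic rings, through the plane. The turn carries each edge of one ring past an edge of its partner, and the pairing of those edges defines the route. At the transition state C1 of compound P faces C8 and N3 faces C5. At the transition state C12 of compound Q faces C11 and C9 faces C14. At the saddle point C17 of compound R faces C21 and N19 faces C20. One way over the top was found in each molecule, and more may exist.

The geometry of the passage can be followed through the angle between the rings. At the saddle point the angle between the two ring planes of compound P comes to 5°; it is about 70° at the start and about 70° at the end. The angle between the two ring planes of compound Q is about 85° at the start, 14° in the transition structure and about 85° at the end. At the saddle point the angle between the two ring planes of compound R comes to 0°; it is about 65° at the start and about 70° at the end. The hydrogens on the methyl-bearing edges meet their partners across the gap. Where C1 of compound P passes C8, H7···H8 closes to 1.94 Å at the saddle. At the saddle point, where C12 of compound Q meets C11, H15···H11 is down to 1.92 Å. On the edge where C17 of compound R faces C21, the closest contact at the transition state is H18···H21 at 1.98 Å.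

How do the barriers rank across the set? Gas-phase electronic energy is meant, counted from the first minimum. The passage requires a climb of 19.4 kcal/mol to the saddle point for compound P. A single starting conformer stands behind each barrier. The same kind of turn demands a climb of 35.9 kcal/mol to the saddle point for compound Q, and the third passage has a saddle point 12.7 kcal/mol above the start for compound R. End minus start of compound P comes to 0.9 kcal/mol, and the two count as level. The end of compound Q lies at 0.7 kcal/mol against the start, which counts as level. End minus start of compound R comes to 0.2 kcal/mol, and the two count as level. The potential was built to copy ωB97M-V in def2-TZVPD.

Set side by side, the barriers give one ordering. The barriers rise in the order compound R, compound P, compound Q. Each drawing carries its own rings, its own flanking groups and its own remote substituents. These are different molecules, so a gap in barrier need not come from the axis alone.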